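`Brc1ccc([C@@H:9]2[CH:4]=[CH:7][CH2:6]2)cc1`

The bonds that have to change are C9-C6, C9-C4, C7-C6 and C4-C7, in the reaction `Brc1ccc([C@@H:9]2[CH:4]=[CH:7][CH2:6]2)cc1>>Brc1ccc(/[CH:9]=[CH:4]\[CH:7]=[CH2:6])cc1`. The step drawn here, read from left to right, is an electrocyclic ring opening of a cyclobutene.

The reactant `Brc1ccc([C@@H:9]2[CH:4]=[CH:7][CH2:6]2)cc1` is a cyclobutene with an aryl substituent. Its ring holds four carbons: C9 is bonded to C4, C4 to C7, C7 to C6, and C6 to C9. Within the ring, C4-C7 is the one double bond, while C9-C4, C7-C6 and C9-C6 are single bonds. C9 is the one stereocentre of the molecule, drawn with a defined configuration; it carries one hydrogen and a phenyl ring with bromine para to the point of attachment. C4 and C7 each carry one hydrogen, and C6 is a methylene carbon with two hydrogens. The bromine and the carbons of the phenyl ring bear no labels, and none of their bonds changes in this step. The two structures of the step are isomers: no atom enters or leaves.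

The single bond C9-C6 breaks, which opens the ring. C9-C4 rises to a double bond, C7-C6 rises to a double bond, and C4-C7 drops to a single bond. The product `[CH2:6]=[CH:7]/[CH:4]=[CH:9]\c1ccc(Br)cc1` is an open chain of four carbons with the new double bonds C9-C4 and C7-C6: C9 bears the aryl group and one hydrogen at one end of the diene, C6 is a terminal methylene at the other, and across C9-C4 the aryl group and C7 are drawn on the same side.

Gas phase, electronic energies, barriers from the reactant at its lowest located minimum; the geometries come from B3LYP-D3(BJ)/def2-SVP. +4.3 kcal/mol: by so much this step's barrier moves from B3LYP-D3(BJ)/def2-SVP, 35.4 kcal/mol, to ωB97M-V/def2-TZVP, 39.7 kcal/mol. Over 208 steps of the class, computed alike, that change has a median of +3.4 kcal/mol; its middle eight tenths run from +1.7 kcal/mol to +4.7 kcal/mol: this step lies inside that span. Add the class's median to a barrier at B3LYP-D3(BJ)/def2-SVP: in eight of ten or more of these steps the sum lay within 1.7 kcal/mol of the barrier at ωB97M-V/def2-TZVP; on a next step of the class allow for as much. For this step too the sum came within the allowance: 38.8 kcal/mol, 0.9 kcal/mol from its barrier at ωB97M-V/def2-TZVP.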